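`Cl[C:6]1=[CH:3]C[CH:2]=[CH:1]1.c1coc(C[CH:7]=[O:5])n1`

How far does the barrier of this step differ from one level of theory to the next when the structures stay the same?

Let us start with what the drawing shows. One partner is a five-membered carbon ring with two double bonds and a chlorine on C6. C6 stands directly beside C3, one of the atoms that react, and a methylene group links C3 to C2, the other. The second partner is an aldehyde: C7 carries O5 and a methylene group, and that methylene group leads to a five-membered ring holding oxygen and nitrogen. Here is the reaction as drawn: `Cl[C:6]1=[CH:3]C[CH:2]=[CH:1]1.c1coc(C[CH:7]=[O:5])n1>>Cl[C:6]1=[CH:1][C@H:2]2C[C@@H:3]1[O:5][C@@H:7]2Cc1ncco1`.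

As drawn, from left to right, this step is a hetero-Diels-Alder reaction of a diene with a heterodienophile.

Two bonds form, C2-C7 and C3-O5. C7-O5 drops to a single bond, C2-C1 drops to a single bond, C6-C3 drops to a single bond, and C1-C6 rises to a double bond. At the saddle point the reacting atoms form a ring of six atoms, and the shape is exo.

That saddle point and the minima on both sides were optimised at B3LYP-D3(BJ)/def2-SVP, and each other level here is a single point on those structures. Three questions stand open. What does going to each other level do to the barrier? What barrier does each level then give? What reaction energy goes with each level? Unless something else is named, an energy here is an electronic energy at B3LYP-D3(BJ)/def2-SVP in the gas phase and a barrier is counted from the separated molecules.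

Take the levels one functional after another, and one basis set after another. Start with the levels that carry the name of the functional used for the optimisation. In electronic energy in the gas phase, the change from B3LYP-D3(BJ)/def2-SVP to B3LYP/6-31G(d)//B3LYP-D3(BJ)/def2-SVP raises the barrier, counted from the separated molecules, by 6.3 kcal/mol. The dispersion term comes next. At B3LYP-D3(BJ)/def2-SVP, in electronic energy, the D3(BJ) dispersion term lowers the barrier, counted from the separated molecules, by 7.7 kcal/mol. Keeping that term while the basis set changes, in electronic energy in the gas phase, the change from B3LYP-D3(BJ)/def2-SVP to B3LYP-D3(BJ)/6-31G(d)//B3LYP-D3(BJ)/def2-SVP lowers the barrier, counted from the separated molecules, by 1.4 kcal/mol. Two other functionals remain. With the first of them, in electronic energy in the gas phase, the change from B3LYP-D3(BJ)/def2-SVP to M06-2X/6-311+G(d,p)//B3LYP-D3(BJ)/def2-SVP raises the barrier, counted from the separated molecules, by 3.6 kcal/mol. With the second, in electronic energy in the gas phase, the change from B3LYP-D3(BJ)/def2-SVP to ωB97X-D/6-311+G(d,p)//B3LYP-D3(BJ)/def2-SVP raises the barrier, counted from the separated molecules, by 4.2 kcal/mol.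

What, then, are the barriers themselves, in the same order of levels? One set of structures, the saddle point and the minima on both sides as optimised at B3LYP-D3(BJ)/def2-SVP, gives a barrier in electronic energy above the separated molecules in the gas phase of 16.6 kcal/mol at B3LYP-D3(BJ)/def2-SVP, 22.9 kcal/mol at B3LYP/6-31G(d), 24.3 kcal/mol at B3LYP/def2-SVP, 15.2 kcal/mol at B3LYP-D3(BJ)/6-31G(d), 20.2 kcal/mol at M06-2X/6-311+G(d,p) and 20.8 kcal/mol at ωB97X-D/6-311+G(d,p).

Now the step as a whole, from the separate molecules to the product. The calculation arrives at a -11.8 kcal/mol reaction energy in electronic energy between the separate, relaxed molecules of the two sides at B3LYP-D3(BJ)/def2-SVP in the gas phase. Continuing through the levels in the same order, there is a -5.9 kcal/mol reaction energy in electronic energy between the separate, relaxed molecules of the two sides at B3LYP/6-31G(d)//B3LYP-D3(BJ)/def2-SVP in the gas phase, then a -4.6 kcal/mol reaction energy in electronic energy between the separate, relaxed molecules of the two sides at B3LYP/def2-SVP//B3LYP-D3(BJ)/def2-SVP in the gas phase. Next comes a -13.1 kcal/mol reaction energy in electronic energy between the separate, relaxed molecules of the two sides at B3LYP-D3(BJ)/6-31G(d)//B3LYP-D3(BJ)/def2-SVP in the gas phase. The remaining two are a -13.9 kcal/mol reaction energy in electronic energy between the separate, relaxed molecules of the two sides at M06-2X/6-311+G(d,p)//B3LYP-D3(BJ)/def2-SVP in the gas phase and a -12.4 kcal/mol reaction energy in electronic energy between the separate, relaxed molecules of the two sides at ωB97X-D/6-311+G(d,p)//B3LYP-D3(BJ)/def2-SVP in the gas phase.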